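`[RhH2+:3]<-1<-2(<-[CH:2](C[C@@H]3C[C@@]4([C@@H](C)C(=O)C=CC4=CC3=O)C)=[CH2:6]2)(<-[P:4](c2ccccc2)(CCC[P:1]1(c1ccccc1)c1ccccc1)c1ccccc1)<-[OH]C>>[RhH+:3]<-1(<-[OH]C)([C@H:2]([CH3:6])C[C@@H]2C[C@]3(C(C=CC([C@@H]3C)=O)=CC2=O)C)<-[P:4](CCC[P:1]1(c1ccccc1)c1ccccc1)(c1ccccc1)c1ccccc1`

Start at the far end of the drawing, at two fused six-membered rings. Each ring carries a ketone and an alkene, one methyl sits on a fusion carbon, and another methyl sits beside a ketone. From the ring carbon next to the other ketone, a methylene leads out to C2, and C2-C6 is the alkene held side-on at Rh3, with C6 as its end carbon. What happens here is a hydride shift from a cationic rhodium dihydride to the end carbon of a bound alkene. An arrow shows a ligand atom that lends electrons to the metal, and neighbouring carbons with arrows are held side-on as one unit. The ligands of Rh3 at the start include bis(diphenylphosphino)propane and methanol. P1 and P4 each hold phenyl rings, and with Rh3 they form a six-membered chelate ring. This is a single step of the cycle, from a complex taken as already formed. The complex holds one positive charge overall, and the counterion was left out. One arrangement of the ligands was computed. The source of both energies and geometries is a neural network potential, OrbMol v2. The alkene starts lined up with the bond from Rh3 to H3, so no turn is in the barrier.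

The forecast was made blind, from a note on the starting form, the drawing and the kind of step, with no number in hand. The forecaster pictured H3 moving to the end carbon C6 while the metal stayed on C2, leaving a secondary alkyl with the ring skeleton pointing away from the metal. Hydrides on such a metal seemed ready to move, as the round hydrogen orbital can bond in several directions at once, and the positive charge left the alkene well activated. With the geometry already aligned, the forecaster looked for a low barrier, kept from being negligible by the phenyl groups on P1 and P4 crowding C2. Trading a metal-hydrogen bond and the alkene pi bond for a carbon-hydrogen bond and a metal-carbon bond seemed to favour the end form. Yet the forecaster allowed only a modest downhill step, as that form was an unsaturated cation, only partly rescued by a hydrogen on C6 leaning in, and the remaining hydride weakened the bond opposite it. The saddle was pictured as fairly early but clearly stretched, with H3 still substantially bound to the metal.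

Now the calculation. OrbMol v2 was fitted to ωB97M-V/def2-TZVPD, and a small network taught at this level on like steps corrected the electronic energies. Electronic energies hold no zero-point energy, while a hydrogen moves in this step. Values are gas-phase electronic energy, counted from the starting form. The calculation gives a climb of 4.0 kcal/mol to the saddle point. The barrier comes from one starting conformer. For the barrier the guess came to 7.0 kcal/mol, 3.0 kcal/mol too high. The step ends 1.1 kcal/mol below its start. The guess for end minus start, -5.0 kcal/mol, proved 3.9 kcal/mol too low.

Next comes the geometry, starting with the hydrogen in transit. C6-H3 forms, and Rh3-H3 and Rh3-C6 pass into an agostic contact. Before the step Rh3-H3 is 1.57 Å, at the saddle point 1.63 Å, after the step 1.87 Å. For Rh3-H3 at the saddle the guess stood at 1.70 Å, 0.07 Å too long. At the transition state Rh3-C6 is 2.24 Å; it is 2.27 Å before the step and 2.33 Å after the step. C6-H3 is 1.18 Å after the step. The saddle-point length of C6-H3 is left out, as the method fixes it less well. The drawing leaves it out, but at the end H3 and C6 are still held by Rh3, an agostic contact.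

The rest of the frame moves along with the hydrogen. C2-C6 stands at 1.42 Å at the saddle, against 1.37 Å before the step and 1.50 Å after the step. Rh3-C2 is 2.14 Å at the saddle and 2.05 Å after the step. At the chelate, the two phosphorus atoms part ways. Rh3-P4 moves from 2.40 Å before the step to 2.33 Å at the saddle and to 2.24 Å after the step. Rh3-P1 is 2.28 Å before the step, 2.32 Å in the transition structure and 2.37 Å after the step.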